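Look at `N#C[C:7](=O)[CH2:3][CH3:2]>>[CH2:2]=[CH2:3].N#C[CH:7]=O` and name the bonds to be made and broken: C7-H2 forms, C2-H2 and C3-C7 break, and C3-C2 rises to a double bond.

In this step, as in every member of its class, a carbon-hydrogen bond forms, a carbon-carbon bond breaks, a carbon-hydrogen bond breaks and a carbon-carbon single bond becomes a double bond; the members are steps that start from one molecule, all from two public data sets and recomputed here. In the steps of one class the same bonds change and the same ones share an atom; the members have at most 10 non-hydrogen atoms.

What is the molecule on the left? You are looking at propanoyl cyanide, a three-carbon acyl chain with a cyano group on its carbonyl carbon. Where do the named atoms sit? C7 is that carbonyl carbon, and it carries a doubly bonded oxygen, the cyano group and C3. C3 is a methylene carbon with two hydrogens, and it stands between C7 and C2. C2 is the methyl end of the chain, and H2 is one of its three hydrogens. So where does H2 have to go? It starts on C2 and ends on C7, two atoms that share C3 as a neighbour. At the saddle point, C7, C3, C2 and H2 form a ring of four atoms. And what comes out? You get two molecules from one. C2 and C3 are now the two methylene ends of ethene, and C7 now bears the former H2, which makes the second product formyl cyanide, an aldehyde.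

Barriers from the minimum at the reactant end of the path, in electronic energy, in the gas phase, on geometries optimised at B3LYP-D3(BJ)/def2-SVP. This step's barrier is 86.6 kcal/mol at B3LYP/def2-SVP and 86.4 kcal/mol at B3LYP-D3(BJ)/def2-SVP: it moves by -0.2 kcal/mol. The 309 steps of its class computed alike show -0.2 kcal/mol in the median for that change, eight of ten between -0.6 kcal/mol and +0.3 kcal/mol: this step lies inside that span. The class's median move is small, -0.2 kcal/mol, so it is the allowance that counts; take the barrier at B3LYP/def2-SVP of a next step computed alike and add the median of its class; the barrier at B3LYP-D3(BJ)/def2-SVP should lie within 0.5 kcal/mol of that: of the steps counted, eight of ten or more bear that out. Left as it stands, this step's 86.6 kcal/mol at B3LYP/def2-SVP lies 0.2 kcal/mol from its barrier at B3LYP-D3(BJ)/def2-SVP; once the median is added the distance is 0.0 kcal/mol (the sum: 86.4 kcal/mol): within the allowance. The 309 steps counted include this step.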